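Student: How close can somebody come to this cyano shift who sees only the drawn structures?

Tutor: Let us begin with what the forecaster had in front of it. It saw the reactant `[H]/N=[C:3](/OC(=C)[CH:7]=[O:8])[C:1]#N` and the product `[H]/N=[C:3]1/OC(=C)[CH:7]([C:1]#N)[O:8]1`, the list of bonds that change, and the method that was going to be used. It saw no energy, no length and no bond order from the calculation.

The drawings themselves tell a good deal. In the reactant C3 carries the imine nitrogen, an ether oxygen and the cyano carbon C1. The ether oxygen leads on to a carbon with a terminal methylene group, and that carbon bears the aldehyde C7 with its oxygen O8. In the product C3-O8 is a new bond, so a five-membered ring with two oxygen atoms has closed. The cyano group has changed its place: C3-C1 breaks and C7-C1 forms. The aldehyde bond C7-O8 drops to a single bond. At the saddle point the reacting atoms C1, C3, O8 and C7 form a ring of four atoms.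

Now the reasoning. The forecaster reasoned that C3 should be open to attack by O8, since it bears an imine nitrogen and an ether oxygen. It thought that C7 would welcome the incoming cyano carbon. The forecaster pictured the cyano group bridging the two carbons while the oxygen closes on C3. It argued that the bond holding the cyano group would have to give way before the new one offers any return, and that the ring closure should pay back a part of the cost. On the geometry, the forecaster assumed that the cyano group would stand midway between the carbon it leaves and the carbon it joins. Both partial bonds should therefore be long and alike, with the breaking one expected to be slightly the shorter. From that midway position the forecaster concluded that the transition state would be central.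

Then the calculation, starting with the geometry. In the reactant the optimised structure has C3-C1 measuring 1.46 Å at the reactant end of the path. At the saddle point the same bond appears as C3-C1 measuring 2.29 Å at the transition state. On this breaking bond, the forecast of 2.08 Å for C3-C1 came out 0.21 Å too short. The bond that receives the cyano group comes next, and the optimised saddle point has C7-C1 measuring 2.35 Å. The forecast of 2.18 Å for C7-C1 came out 0.17 Å too short. For the ring-closing contact the computed structure shows C3-O8 measuring 1.80 Å. The motion across the saddle point has a single imaginary frequency of 608i cm-1.

A length alone leaves open how much of a bond is there, and for that we turn to bond orders. A word on definitions: the bond orders are of Wiberg's kind, in the IAO basis and the charges are IAO charges, at B3LYP-D3(BJ)/def2-SVP. For the departing cyano group, C3-C1 has made 77% of its change in bond order at the transition state. For its arrival at the aldehyde carbon, C7-C1 has made 17% of its change in bond order. For the oxygen, C3-O8 has made 43% of its change in bond order. The cyano carbon itself goes from 0.07 e on C1 at the reactant end of the path to -0.28 e on C1 at the transition state. Over all of the bonds, the three forming and breaking bonds have made 46% of their change in bond order on average. As to where the saddle point lies, the blind forecast that the transition state would be central holds: the transition state is central.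

What remains is the height of the climb. The convention comes before the number: energies are given in electronic energy at ωB97M-V/def2-TZVP//B3LYP-D3(BJ)/def2-SVP in the gas phase, unless something else is named, and a barrier is counted from the minimum at the reactant end of the path. Between its two ends the step has a reaction energy in electronic energy between the minima at the two ends of the path at ωB97M-V/def2-TZVP//B3LYP-D3(BJ)/def2-SVP in the gas phase that comes to -15.4 kcal/mol. Crossing the four-membered saddle point costs a barrier of 70.7 kcal/mol in electronic energy above the minimum at the reactant end of the path at ωB97M-V/def2-TZVP//B3LYP-D3(BJ)/def2-SVP in the gas phase. Concerning that height, the blind forecast of 32.0 kcal/mol for the barrier in electronic energy above the minimum at the reactant end of the path at ωB97M-V/def2-TZVP//B3LYP-D3(BJ)/def2-SVP in the gas phase came out 38.7 kcal/mol too low.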